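Which bonds have to be made and broken in `Clc1ccc([N:8]=[N+:6]=[N-:3])cc1.C[C:7]1=[CH:9]C1>>C[C@@:7]12C[C@@H:9]1[N:3]=[N:6][N:8]2c1ccc(Cl)cc1`?

The step drawn here, read from left to right, is a 1,3-dipolar cycloaddition of an azide to an alkene.

Two bonds have to be made: N8-C7 and N3-C9. Neither molecule loses a bond outright. N8-N6 drops to a single bond, and C7-C9 drops to a single bond. N3-N6 is drawn as a double bond on both sides of the arrow.

What are the two molecules? The azide is a chain of three nitrogen atoms on a benzene ring. N8 is bonded to the ring, N6 is the central atom with the formal positive charge, and N3 is the terminal atom with the formal negative charge. The benzene ring carries a chlorine para to N8. The other molecule is a cyclopropene, a three-membered carbon ring with its double bond between C7 and C9. Its third ring atom is a methylene carbon bonded to both.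

What sits at the reacting atoms? On the azide, N8 carries the aryl group and N3 carries no substituent. On the alkene, C7 carries a methyl group and C9 carries a hydrogen. The aryl-bearing nitrogen is joined to the methyl-bearing carbon, and the terminal nitrogen to the carbon with the hydrogen.

What shape do these atoms take at the saddle point? There the reacting atoms form a ring of five atoms.

What is new in the product? It has a five-membered ring of three nitrogen atoms and two carbon atoms, which shares C7-C9 with the three-membered ring. C7 now bears no hydrogen and has four bonds to other heavy atoms, C9 bears N3 beside its hydrogen, and the drawn formal charges are gone.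

Electronic energies in the gas phase, barriers from the separated molecules; both levels on geometries from B3LYP-D3(BJ)/def2-SVP.

This step's barrier reads 9.1 kcal/mol at B3LYP-D3(BJ)/def2-SVP and 12.3 kcal/mol at B3LYP-D3(BJ)/def2-TZVP, a move by +3.2 kcal/mol.

That move has a median of +4.2 kcal/mol in its class (443 steps computed alike) and runs from +3.4 kcal/mol to +5.3 kcal/mol in eight of ten: this step lies under the lower end of that span.

For a next step of this class computed alike: add the class's median to the barrier at B3LYP-D3(BJ)/def2-SVP and allow for 1.1 kcal/mol: so near the sum came to the barrier at B3LYP-D3(BJ)/def2-TZVP in eight of ten or more of these steps.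

On this step itself 9.1 kcal/mol with the median added gives 13.3 kcal/mol, 1.0 kcal/mol from the 12.3 kcal/mol at B3LYP-D3(BJ)/def2-TZVP: within that allowance.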